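How far along its path does the saddle point of this step lie, and how does that stand among steps of its own kind?

Let us start with the groups that the drawing puts on the reacting atoms, in the step `C1CC[C:3]([CH3:1])([O:2][CH:5]=[O:4])C1>>C1CC[C:3](=[CH2:1])C1.[O:2]=[CH:5][OH:4]`. The step drawn here, read from left to right, is an ester pyrolysis (syn elimination of an acid from a carboxylic or carbonic ester).

Take the reactant slowly. `[CH3:1][C:3]1([O:2][CH:5]=[O:4])CCCC1` is a formate ester. Its oxygen O2, the one with two single bonds, sits on C3, a carbon of a saturated ring. That ring counts five atoms: C3 and four methylene carbons. C3 carries no hydrogen. Its four neighbours are O2, the methyl carbon C1 and two ring carbons. The two ring carbons beside C3 each carry two hydrogens, and the step as drawn leaves those hydrogens in place. C1 is a methyl group with three hydrogens, H1 among them, and C3 is the one atom other than hydrogen that is bonded to it.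

Now the other end of the ester. C5 carries one hydrogen, O2 by a single bond and O4 by a double bond, and it bears no carbon group. O4 is a terminal carbonyl oxygen, bonded to C5 alone. Every atom in the drawing is formally neutral.

Next, the changes, one bond at a time. H1-O4 is the one new bond that forms. H1-C1 breaks, and C3-O2 breaks too. Three further bonds change their order as drawn: C1-C3 rises to a double bond, O2-C5 rises to a double bond, and C5-O4 drops to a single bond. The bonds of the ring are absent from this list.

One molecule goes in and two come out. The hydrocarbon product `[CH2:1]=[C:3]1CCCC1` is methylenecyclopentane, with the ring atom C3 doubly bonded to C1, which now stands outside the ring as a methylene end. The other product, `[O:2]=[CH:5][OH:4]`, is formic acid. In it O2 is the doubly bonded oxygen and O4 carries the former H1, so the two oxygens have exchanged their roles. At the saddle point the reacting atoms H1, C1, C3, O2, C5 and O4 form a ring of six atoms.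

Counted from the minimum at the reactant end of the path, the energies are electronic, at B3LYP-D3(BJ)/def2-SVP in the gas phase; how far a bond has come is measured by the share made of its change in Wiberg bond order from end to end of the path. 39.9 kcal/mol is the barrier, +11.3 kcal/mol the reaction energy. The saddle point has H1-O4 at 1.45 Å (bond order 0.27), H1-C1 at 1.23 Å (bond order 0.58) and C3-O2 at 2.27 Å (bond order 0.21). There the three forming and breaking bonds have come 51% of their way on the mean; in its class, 208 steps computed alike, the median is 53% and eight of ten lie between 50% and 55%: this step lies at the lower edge of that span, within a point of its end. Up to a reaction energy of +8.8 kcal/mol, their median, these steps make up the less uphill half, with saddle points at a median of 52%; the other half at 53%: within a point of each other: in this class the two halves do not part; this step is of the more uphill half. Over 154 classes computed alike the classes' saddle points lie at a median of 26% in the most downhill third of the classes, by their median reaction energies (-108.0 kcal/mol to -35.0 kcal/mol), of 39% in the middle third and of 51% in the third at the uphill end (-10.0 kcal/mol to +38.3 kcal/mol); this step's class, at +8.8 kcal/mol, stands in the last third; for related steps textbooks know this direction, the more downhill the earlier the saddle point, as the Hammond postulate. Eight of ten or more of the steps of this step's class keep within 3 points of its median; allow for as much on a next step of the class.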